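Start with the drawing, and keep your eye on the atoms that carry labels: `O=[C:7]=[CH:4]Br.C1CCC(C[CH:6]=[O:2])C1>>O=[C:7]1[C@H:4](Br)[C@@H:6](CC2CCCC2)[O:2]1`. What sits on them? On the left you have two small molecules. In `O=[C:7]=[CH:4]Br`, C4 carries a bromine atom and one hydrogen, while C7 carries an oxygen through one double bond and is joined to C4 through another. In `C1CCC(C[CH:6]=[O:2])C1`, C6 is an aldehyde carbon: it bears one hydrogen and the doubly bonded O2, and its remaining bond goes to a methylene group. That methylene is the link to a cyclopentane ring, which stands one carbon away from C6. O2 carries nothing beyond its bond to C6.

The step drawn here, read from left to right, is a [2+2] cycloaddition of a ketene with a carbonyl compound to a beta-lactone.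

What has to change to get from left to right? Two bonds form. C4-C6 joins the bromine-bearing carbon of the ketene to the aldehyde carbon, and C7-O2 joins the central carbon of the ketene to the aldehyde oxygen. The C4-C7 bond drops to a single bond, and the C6-O2 bond drops to a single bond as well. Every atom on the left is there on the right.

Now read the product: `O=[C:7]1[O:2][C@H:6](CC2CCCC2)[C@H:4]1Br`. Count around its ring and you meet four atoms. Which ones are they? Go round from C7 to C4, on to C6, then to O2 and back to C7.

What does each of these atoms bear now? C7 keeps its outer oxygen, and this is now the carbonyl group of the ring. C4 still holds the bromine and its hydrogen. C6 still holds its hydrogen and the methylene that leads to the cyclopentane ring. O2 stands between C6 and C7 as the ring oxygen. The bromine and the cyclopentylmethyl group therefore stand on neighbouring ring carbons, and the drawing fixes the configuration at both C4 and C6.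

So where along its path does the saddle point of this step lie, and where does that place it among steps of its kind?

Energies are electronic, at B3LYP-D3(BJ)/def2-SVP in the gas phase, counted from the complex of the two partners; how far a bond has come means the share made of its change in Wiberg bond order between the path's two ends. 20.8 kcal/mol up to the saddle point, -28.4 kcal/mol from end to end of the path. The saddle point has C4-C6 at 2.39 Å (bond order 0.26) and C7-O2 at 1.71 Å (bond order 0.49). There the two forming bonds have come 36% of their way on the mean; in its class, 342 steps computed alike, the median is 34% and eight of ten lie between 29% and 41%: this step lies inside that span. Halved at the median of their reaction energies, -30.7 kcal/mol, these steps show a median of 32% at the saddle points of the more downhill half and of 36% in the other half: 4 points apart, the more downhill half the less far along, but step by step the tie is weak (a correlation of +0.33 between reaction energy and progress; under +0.50): in this class the two halves do not part clearly; this step is of the less downhill half. Its class beside two others computed alike, in the order of their median reaction energies; each gives that median and the median of how far the bonds have come at the saddle points: 57 steps of the kind a 1,3-dipolar cycloaddition of an azomethine imine to an alkyne: -58.7 kcal/mol, 24%; this step's own class, 342 steps: -30.7 kcal/mol, 34%; 58 steps of the kind a 1,5-electrocyclisation of a vinyldiazo compound to a 3H-pyrazole: -2.4 kcal/mol, 41%. A next step of this step's class has 7 points to allow for around the class's median: eight of ten or more of its steps keep within that. At the more reliable ωB97M-V/def2-TZVP the median reaction energy for the 1,5-electrocyclisation of a vinyldiazo compound to a 3H-pyrazole would be about -9 kcal/mol in place of -2.4 kcal/mol.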